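Let us start with the bookkeeping, and you can follow it on the labelled reaction `FC(F)(F)[CH:1]=[CH2:10].C[C:8](=[O:9])[O:5][OH:7]>>FC(F)(F)[C@@H:1]1[CH2:10][O:7]1.C[C:8]([OH:9])=[O:5]`. Two bonds from carbon to oxygen, C10-O7 and C1-O7, are new bonds in the product. A third new bond is H7-O9. In exchange, O7-H7 breaks and O7-O5 breaks.

Who are the players? The alkene is `FC(F)(F)[CH:1]=[CH2:10]`; C1 bears the trifluoromethyl group and C10 is the methylene end. The peracid is `C[C:8](=[O:9])[O:5][OH:7]`. Look at O7: it is the outer oxygen of the peroxide unit, bonded to O5 on one side and to H7 on the other. O9 is the carbonyl oxygen on C8. In the products O7 sits in the three-membered ring of `FC(F)(F)[C@@H:1]1[CH2:10][O:7]1`, and H7 has moved over to O9 in `C[C:8]([OH:9])=[O:5]`.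

That leaves you with questions which the drawings alone do not answer. Where on the path does the transition state lie? Does the peroxide bond give way in the same stretch as the hydrogen transfer, or is there an order between them? And how high is the climb?

Two conventions before we walk. On bonding, bond orders are Wiberg bond orders in the IAO basis. On energies, barriers are counted from the complex of the two partners; unless something else is named they are given in electronic energy, in the gas phase, at B3LYP-D3(BJ)/def2-SVP.

Begin at the reactant end, and look at how O7 stands relative to the two alkene carbons and how H7 stands relative to O9. In the calculation, 2% into the stretch of the path in which the bonds change, the electronic energy at B3LYP-D3(BJ)/def2-SVP in the gas phase stands at 9.2 kcal/mol above the complex of the two partners; C10-O7 is 2.43 Å long (bond order 0.05), C1-O7 is 2.45 Å long (0.04), H7-O9 is 1.70 Å long (0.11), O7-H7 is 0.99 Å long (0.74), O7-O5 is 1.44 Å long (0.94).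

Where is the top? The computed path says that the transition state comes at 51% of the stretch of the path in which the bonds change. What does it cost to get there? The path itself shows a barrier of 24.0 kcal/mol in electronic energy above the complex of the two partners at B3LYP-D3(BJ)/def2-SVP in the gas phase. A single-point energy on the same geometries yields a barrier of 32.6 kcal/mol in electronic energy above the complex of the two partners at ωB97M-V/def2-TZVP//B3LYP-D3(BJ)/def2-SVP in the gas phase.

Now go past the top and watch H7. Is it still attached to O7, or does it already belong to O9? Keep an eye on the peroxide bond as well, and on the two contacts from O7 to carbon. On the product side, 75% into the stretch of the path in which the bonds change, the electronic energy at B3LYP-D3(BJ)/def2-SVP in the gas phase stands at 14.3 kcal/mol above the complex of the two partners; C10-O7 is 1.76 Å long (bond order 0.68), C1-O7 is 1.82 Å long (0.63), H7-O9 is 1.27 Å long (0.44), O7-H7 is 1.23 Å long (0.42), O7-O5 is 2.06 Å long (0.20).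

You can read the lengths and bond orders of the two points for yourself. One question remains, the one about sequence: which comes first, the opening of the peroxide bond or the arrival of the hydrogen at the carbonyl oxygen? For this pair the computed bond orders give a clear ruling: along the path O7-O5 changes before H7-O9.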